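Starting from `C/[C:4]([CH3:1])=[CH:3]/[CH:5]=[N:6]/c1ccc(C(F)(F)F)cc1>>C[C:4](=[CH2:1])/[CH:3]=[CH:5]\[NH:6]c1ccc(C(F)(F)F)cc1`, what is each molecule, which bonds are new on the product side, and which are gone?

On the left stands `CC(C)=C/C=N/c1ccc(C(F)(F)F)cc1`, an imine whose nitrogen N6 carries a phenyl ring with the trifluoromethyl group para to N6, while C4, at the other end of the chain, carries two methyl groups, one of them C1, which holds H1. On the right stands `[CH2:1]=[C:4](C)/[CH:3]=[CH:5]\[NH:6]c1ccc(C(F)(F)F)cc1`, a dienamine with the former H1 on N6 and a methylene end at C1.

As drawn, from left to right, this step is a [1,5] sigmatropic shift of hydrogen from a methyl group, cis to the imine carbon and facing the lone pair of nitrogen, to the nitrogen of a 1-azadiene, giving a dienamine.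

On the product side H1-N6 is new, and H1-C1 is gone. Between these two atoms the double bonds change places as drawn: C1-C4 rises to a double bond, C4-C3 drops to a single bond, C3-C5 rises to a double bond, and C5-N6 drops to a single bond. On the left N6 has a double bond to C5 and a single bond to the ring; on the right it has three single bonds, to C5, to H1 and to the ring. C1 is a methyl carbon with three hydrogens on the left and a methylene end with two on the right. The second methyl group on C4 stands trans to C5 across C4-C3 in the reactant, and C3 and the ring stand trans across C5-N6. In the product, C4 and N6 stand cis across C3-C5.

A single level serves throughout, B3LYP-D3(BJ)/def2-SVP in the gas phase, for geometries and harmonic frequencies too; the class is one in which one molecule becomes another; a reaction energy here is the product side's energy less the reactant side's, taken between the reactant and the product, each at its lowest located minimum; 298.15 K, every species an ideal gas at 1 atm. A correction of +0.4 kcal/mol leads from this step's reaction energy of 1.2 kcal/mol in electronic energy to 1.6 kcal/mol in free energy. The correction splits into +0.7 kcal/mol from zero-point energy and thermal enthalpy and -0.3 kcal/mol from the entropy term. Over 14,077 computed steps of every class in which one molecule becomes another (up to 26 non-hydrogen atoms), the correction has a median of 0.0 kcal/mol, and four in five lie between -1.7 kcal/mol and +2.8 kcal/mol; for any such step of a class not counted here the electronic reaction energy stands as the estimate; margin 2.8 kcal/mol. Within the class, over 71 counted steps, the correction has its median at +1.2 kcal/mol; +0.7 kcal/mol to +2.0 kcal/mol holds four of five; this step lies under that range. On a further step of the class the estimate of the reaction energy in free energy is its electronic reaction energy plus 1.2 kcal/mol, give or take 0.8 kcal/mol (how far that range reaches from its median); the margins told here describe the correction's spread, not the reaction energy's accuracy. Worked on this step, the rule by the count of molecules keeps 1.2 kcal/mol; computed: 1.6 kcal/mol; 0.4 kcal/mol apart, inside the count's margin of 2.8 kcal/mol. Worked with the class's median, 1.2 kcal/mol plus 1.2 kcal/mol comes to 2.4 kcal/mol, 0.8 kcal/mol from the computed 1.6 kcal/mol, inside the class's margin of 0.8 kcal/mol; of the two the rule by the count of molecules lands nearer; since the class's margin is the longer side of the class's range, a step beyond the end nearer the median can still lie inside that margin.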